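Study note to self, one step only. The forecaster could see the structures, the list of bonds that change, the level and the medium; it could not see a single number of the calculation. Everything here starts from one drawing, so copy that down with its atom labels: `C[C:4]1=[C:9](OC(F)(F)F)[CH2:2][N:3]=[N:1][CH2:5]1>>C[C:4]([C:9](OC(F)(F)F)=[CH2:2])=[CH2:5].[N:3]#[N:1]`.

As drawn, from left to right, this step is a retro-Diels-Alder loss of dinitrogen from a 3,6-dihydropyridazine to a diene.

Reading the drawing, the ring has six atoms, in the order C4, C9, C2, N3, N1, C5. C4 carries the methyl group and C9 carries the trifluoromethoxy group. C2 and C5 are methylene carbons, each joined to one nitrogen of the nitrogen-nitrogen double bond. Going across the arrow, C2-N3 and C5-N1 break. C2-C9 and C4-C5 each rise to a double bond, and C9-C4 drops to a single bond. N1-N3 ends as the triple bond of dinitrogen. C2 is bonded to C9, so C2-N3 lies on the trifluoromethoxy side of the ring, and C5-N1 lies on the methyl side.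

Now the forecaster's thinking. The forecaster reasoned that the driving force should be large because a nitrogen-nitrogen triple bond and two new carbon-carbon pi bonds would replace two weak carbon-nitrogen single bonds. The forecaster concluded that the stable dinitrogen and that driving force should make the loss of nitrogen easy. It assumed that both breaking bonds should behave alike as carbon-nitrogen single bonds of one type. It judged the net effect of the trifluoromethoxy group on the step to be small. It expected the bond on the trifluoromethoxy side to stretch a little further than the other. It reasoned that a strongly exothermic step should have an early transition state. At that point the carbon-nitrogen bonds should be stretched by a limited amount from their starting length. The nitrogen-nitrogen bond would be only beginning to shorten.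

Now to the calculation, geometry before energy. What motion carries the molecule across the top of the path? The calculation finds a single imaginary frequency of 531i cm-1. C2-N3 makes up 49% of the stretching of the two breaking bonds in the imaginary mode, and C5-N1 makes up 51% of the stretching of the two breaking bonds in the imaginary mode.

Next, the stretch on the trifluoromethoxy side of the ring. The optimised geometries have C2-N3 at 1.50 Å at the reactant end of the path, and then C2-N3 at 1.83 Å at the transition state. The forecast of 1.98 Å for C2-N3 was 0.15 Å too long, which counts as a hit.

Across the ring, on the methyl side, the same pair of geometries has C5-N1 at 1.50 Å at the reactant end of the path, and then C5-N1 at 1.83 Å at the transition state. The forecast of 1.94 Å for C5-N1 was 0.11 Å too long, which counts as a hit. Set next to each other, C2-N3 at the transition state, 1.83 Å, and C5-N1, 1.83 Å, are about the same.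

How much energy does the step give back, and how high is the climb? What follows is electronic energy at ωB97M-V/def2-TZVP on geometries from B3LYP-D3(BJ)/def2-SVP in the gas phase wherever nothing else is named, with each barrier counted from the minimum at the reactant end of the path. Across the whole step the calculation places a reaction energy of -35.9 kcal/mol in electronic energy between the minima at the two ends of the path at ωB97M-V/def2-TZVP//B3LYP-D3(BJ)/def2-SVP in the gas phase. For the climb itself, on the geometries optimised at B3LYP-D3(BJ)/def2-SVP, the saddle point's and those of the minima on both sides, the barrier in electronic energy above the minimum at the reactant end of the path in the gas phase comes to 10.8 kcal/mol at B3LYP-D3(BJ)/def2-SVP, 9.0 kcal/mol at B3LYP-D3(BJ)/def2-TZVP, 12.3 kcal/mol at M06-2X/6-311+G(d,p), 14.5 kcal/mol at ωB97X-D/def2-TZVP and 13.5 kcal/mol at ωB97M-V/def2-TZVP. The blind forecast of 30.0 kcal/mol for the barrier in electronic energy above the minimum at the reactant end of the path at ωB97M-V/def2-TZVP//B3LYP-D3(BJ)/def2-SVP in the gas phase was 16.5 kcal/mol too high.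

Last question: how far have the bonds come at the saddle point? By bond order is meant the Wiberg bond order in the IAO basis, by charge the IAO charge, at B3LYP-D3(BJ)/def2-SVP. Begin with the two nitrogens, which carry N1 with a charge of -0.09 e at the reactant end of the path and N3 with a charge of -0.09 e. The same atoms then have N1 with a charge of -0.06 e at the transition state and N3 with a charge of -0.06 e.

For the bonds that break, the saddle point has C2-N3 with a bond order of 0.59 and C5-N1 with a bond order of 0.59. The carbon framework shows C2-C9 with a bond order of 1.27, C4-C5 with a bond order of 1.27 and C9-C4 with a bond order of 1.49. The dinitrogen in the making has N1-N3 with a bond order of 2.36. C2-N3 has covered 38% of the way to its product bond order, and C5-N1 has covered 39% of the way to its product bond order. At the transition state, C5-N1 and C2-N3 are about equally far along. Along the path the bonds change in one stage, and along the path C5-N1 and C2-N3 change together. On average the two breaking bonds stand at 39% of their change in bond order at the transition state. The blind forecast that the transition state would be early holds: the saddle point is early.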